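Start from the reactant `O=[C:2]=[N:3][CH:4](O)[NH2:9]`. C4 is a carbon with four different neighbours: a hydrogen, a hydroxyl group, the amino nitrogen N9 and the nitrogen N3. N3 in turn opens the isocyanate group, where it is drawn with a double bond to C2, and C2 carries a terminal oxygen through a second double bond.

What has changed in the product `O=[C:2](/[N:3]=[CH:4]/O)[NH2:9]`? The amino group now sits on C2. N9-C2 forms and C4-N9 breaks. In the drawing N3-C2 drops to a single bond, and C4-N3 rises to a double bond. The hydroxyl group stays on C4 and the oxygen stays on C2, so the atoms are the same and only the amino group has moved.

Which atoms take part at the saddle point? N9 leaves C4 and reaches C2, and these two carbons are bridged by N3. The reacting atoms C2, N3, C4 and N9 form a ring of four atoms at the transition state.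

How high is the climb through this ring, and how does the number depend on the level at which it is evaluated? A convention is needed here: what follows is electronic energy at B3LYP-D3(BJ)/def2-SVP in the gas phase wherever nothing else is named, with each barrier counted from the minimum at the reactant end of the path.

The other two levels are single points on the optimised structures. As for the barrier, with the saddle point and the minima on both sides kept as optimised at B3LYP-D3(BJ)/def2-SVP, the barrier in electronic energy above the minimum at the reactant end of the path in the gas phase comes to 33.8 kcal/mol at B3LYP-D3(BJ)/def2-SVP, 36.0 kcal/mol at M06-2X/def2-TZVP and 33.9 kcal/mol at ωB97M-V/def2-TZVP.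

Where does the path end relative to its start? At the geometry's own level the calculation gives a reaction energy in electronic energy between the minima at the two ends of the path at B3LYP-D3(BJ)/def2-SVP in the gas phase that comes to -12.8 kcal/mol. The next level in the series gives a reaction energy in electronic energy between the minima at the two ends of the path at M06-2X/def2-TZVP//B3LYP-D3(BJ)/def2-SVP in the gas phase that comes to -11.3 kcal/mol. The third level gives a reaction energy in electronic energy between the minima at the two ends of the path at ωB97M-V/def2-TZVP//B3LYP-D3(BJ)/def2-SVP in the gas phase that comes to -12.3 kcal/mol.

How does the barrier move against the geometry's own level? Going from B3LYP-D3(BJ)/def2-SVP to M06-2X/def2-TZVP//B3LYP-D3(BJ)/def2-SVP, in electronic energy in the gas phase, raises the barrier, counted from the minimum at the reactant end of the path, by 2.2 kcal/mol. For the remaining level, going from B3LYP-D3(BJ)/def2-SVP to ωB97M-V/def2-TZVP//B3LYP-D3(BJ)/def2-SVP, in electronic energy in the gas phase, moves the barrier, counted from the minimum at the reactant end of the path, by 0.1 kcal/mol, which counts as about the same.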